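I begin with the neighbours of the moving bond in `FC(F)(F)c1c[c:6](Cl)[c:4]([c:8](c1)[Cl:5])-[n:2]1[n:1]c(SC)c(Br)[c:7]1[NH2:3]`, molecule A. Next to the axis of molecule A, C6 bears a chlorine, C8 bears a chlorine, C7 bears an amino group and N1 is bare. Its pyrazole holds N1-N2 as the adjacent nitrogen pair, and N2 carries the benzene ring through C4. Now I turn to `[c:13]1(-[n:10]2[n:9]c(C(C)C)c([c:12]2[NH2:15])C(OCCOCC)=O)[cH:16]cc(c[c:11]1Cl)Cl`, molecule B. Next to the axis of molecule B, N9 is bare, C12 bears an amino group, C16 bears a hydrogen and C11 bears a chlorine. Here N9-N10 is the nitrogen pair, and N10 carries the benzene ring through C13. OrbMol v2 (a neural network potential) gave both energies and geometries. I compare both lists. Each axis joins a pyrazole nitrogen to a benzene carbon. The pyrazole side offers the same pair of neighbours in both drawings. The benzene side is where the drawings part, at one neighbouring position. Farther out, they part again. Molecule A has bromine and a methylthio group on its pyrazole, and a trifluoromethyl group across the benzene ring from C4. Molecule B has an ester and an isopropyl group on its pyrazole, and a chlorine across the benzene ring from C13. Each shows a biaryl-type turn through the plane. Which atoms must pass each other on the way through? In the flat form of molecule A C7 lines up with C8, and N1 with C6. Going through the plane brings C12 of molecule B past C16 and N9 past C11. I follow the ring planes next. At the outset the angle between the two ring planes of molecule A is about 75°, at the top 9°, at the finish about 75°. The angle between the two ring planes of molecule B goes from about 85° at the outset to 8° at the top and to about 75° at the finish. Now I look for the tightest contacts. H3 is an amino hydrogen, and Cl5 sits on C8. Where C7 of molecule A passes C8, the nearest approach is H3···Cl5 at 2.20 Å. H15 is an amino hydrogen too, and H16 sits on C16. At the top, where C12 of molecule B meets C16, H15···H16 is down to 1.83 Å. I am ready for the energies. Counting starts at the first minimum, in gas-phase electronic energy. The calculation shows a barrier of 28.1 kcal/mol for molecule A. A single starting conformer stands behind each barrier. I move to the second drawing and find a saddle point 12.3 kcal/mol above the start for molecule B. I check both ends of the path. The end of molecule A lies at 0.0 kcal/mol against the start, which counts as level. The end of molecule B lies at 0.1 kcal/mol against the start, which counts as level. One transition state was found per molecule, and others may exist. I note that limit and then the origin of the energies. The potential approximates ωB97M-V in def2-TZVPD. I set both barriers side by side. From molecule B to molecule A the barrier goes up by 15.8 kcal/mol. I go back to the drawings and recall the outer groups on each ring. These are different molecules, so a gap in barrier need not come from the axis alone.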